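I read the reactant first: `O=[c:4]1[o:6][cH:1]n[nH:7]1`. It is a five-membered ring. C4 carries an oxygen outside the ring and sits between O6 and N7. N7 bears a hydrogen. C1 bears a hydrogen too, and it is bonded to O6 and to the unlabelled ring nitrogen, which in turn is bonded to N7.

Now the products: `O=[C:4]=[O:6]` and `N1=[CH:1][NH:7]1`. Carbon dioxide takes C4, O6 and the outside oxygen. The remaining three ring atoms make a three-membered ring. So I can list the changes. C1-O6 breaks. N7-C4 breaks. N7-C1 forms. The four reacting atoms C1, O6, C4 and N7 make a ring of four at the saddle point.

What would one guess from the drawings alone? The forecaster reasoned that the nitrogen lone pair and the ring oxygen both share electrons with the carbonyl group in the reactant. It reasoned that giving this up while building a small ring should cost a great deal. The forecaster thought that carbon dioxide would repay little at the saddle point, since it should still be bent there. A very high barrier was therefore expected. On geometry, the forecaster pictured the loss of N7-C4 as the dominant motion. It reasoned that N7 and C1 would have to be brought close from a long separation, so the new bond should still be long and only partly made. N7-C4 was expected to be stretched a great deal and to be the further advanced of the two.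

I turn to the saddle point and ask how long the three bonds are. The calculation gives lengths of 1.72 Å for N7-C1 and 1.61 Å for C1-O6 and 1.45 Å for N7-C4 at the transition state. For the new bond, the forecast of 1.85 Å for N7-C1 came out 0.13 Å too long, which counts as a hit. For the amide-like bond, the forecast of 1.90 Å for N7-C4 came out 0.45 Å too long.

Lengths alone do not tell me how far each bond has come. I need bond orders, and I fix what they mean: bond orders are Wiberg bond orders in the IAO basis and charges are IAO charges, at B3LYP-D3(BJ)/def2-SVP on the data set's geometries. The calculation gives a bond order of 0.54 for N7-C1 at the transition state and a bond order of 0.91 for N7-C4. In shares of change: N7-C1 has made 48% of its change in bond order, and N7-C4 has made 21% of its change in bond order. On which of these two is further along: the blind forecast that N7-C4 would be further along than N7-C1 at the transition state does not hold: at the transition state, N7-C1 is further along than N7-C4. The other breaking bond shows a bond order of 0.64 for C1-O6 at the transition state, and C1-O6 has made 40% of its change in bond order. Side by side, the bond order of N7-C4 at the transition state, 0.91, is larger than that of C1-O6, 0.64. What about the bond that stays inside carbon dioxide? The calculation gives a bond order of 1.14 for C4-O6 at the transition state. Where does the saddle point stand overall? By the calculation, the three forming and breaking bonds have made 36% of their change in bond order on average, and this is an early transition state.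

Only now the energies. The convention: the level is B3LYP-D3/TZVP in the gas phase and the energies are given in electronic energy, unless something else is named; a barrier is counted from the reactant as the data set optimised it on its own. The energies are the RGD1 data set's own, at B3LYP-D3/TZVP; the set assigned the saddle point to this reaction with a trained classifier and reports no path followed from it at a DFT level; bond orders and charges are ours, at B3LYP-D3(BJ)/def2-SVP on the data set's geometries. How high is the climb? The calculation gives an 87.7 kcal/mol barrier in electronic energy at B3LYP-D3/TZVP in the gas phase (above the reactant as the data set optimised it on its own). On that number, the blind forecast of 78.0 kcal/mol for the barrier in electronic energy at B3LYP-D3/TZVP in the gas phase (above the reactant as the data set optimised it on its own) came out 9.7 kcal/mol too low. How do the two sides compare? The calculation gives a reaction energy of 47.0 kcal/mol in electronic energy at B3LYP-D3/TZVP in the gas phase (between the molecules of the two sides, each as the data set optimised it on its own). For the way back, from carbon dioxide and the three-membered ring, it gives a reverse barrier of 40.7 kcal/mol in electronic energy at B3LYP-D3/TZVP in the gas phase (above the separate products, each as the data set optimised it on its own).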